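The ring of the reacting atoms at the saddle point of `CC[C:6]([CH:5]=[CH2:7])=[CH2:8].Clc1ccccc1[CH:9]=[O:1]>>CC[C:6]1=[CH:5][CH2:7][O:1][C@H:9](c2ccccc2Cl)[CH2:8]1` holds six atoms, C8, C6, C5, C7, O1 and C9 in that order, and the transition state is exo. As drawn, from left to right, this step is a hetero-Diels-Alder reaction of a diene with a heterodienophile. The diene `[CH2:7]=[CH:5][C:6](=[CH2:8])CC` carries an ethyl group on C6, and the aldehyde `[O:1]=[CH:9]c1ccccc1Cl` carries a chlorinated phenyl ring on C9. Between the two sides of the drawing, C8-C9 forms and C7-O1 forms. C6-C5 rises to a double bond, C8-C6 drops to a single bond, C5-C7 drops to a single bond and C9-O1 drops to a single bond. The product `CC[C:6]1=[CH:5][CH2:7][O:1][C@H:9](c2ccccc2Cl)[CH2:8]1` has a six-membered ring as drawn, with its carbon-carbon double bond between C6 and C5.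

The saddle point and the minima on both sides were optimised at B3LYP-D3(BJ)/def2-SVP, and every other level here is a single point on those geometries. Two questions are open. What barrier does each level give for this one saddle point? And how far does each barrier stand from the one at the level of the geometry?

What follows is electronic energy at B3LYP-D3(BJ)/def2-SVP in the gas phase, with each barrier counted from the separated molecules, wherever nothing else is named. On these structures the calculation starts from a barrier of 17.5 kcal/mol in electronic energy above the separated molecules at B3LYP-D3(BJ)/def2-SVP in the gas phase. Its companion single point gives a barrier of 21.3 kcal/mol in electronic energy above the separated molecules at B3LYP-D3(BJ)/def2-TZVP//B3LYP-D3(BJ)/def2-SVP in the gas phase. Three further levels share one functional and differ only in basis set. The first of the three gives a barrier of 21.5 kcal/mol in electronic energy above the separated molecules at ωB97X-D/def2-SVP//B3LYP-D3(BJ)/def2-SVP in the gas phase. The second gives a barrier of 24.9 kcal/mol in electronic energy above the separated molecules at ωB97X-D/def2-TZVP//B3LYP-D3(BJ)/def2-SVP in the gas phase. The third gives a barrier of 23.4 kcal/mol in electronic energy above the separated molecules at ωB97X-D/6-311+G(d,p)//B3LYP-D3(BJ)/def2-SVP in the gas phase. A different functional closes the series, with a barrier of 23.5 kcal/mol in electronic energy above the separated molecules at ωB97M-V/def2-TZVP//B3LYP-D3(BJ)/def2-SVP in the gas phase.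

What do the same levels give for the two ends of the step, from the separated reactants to the product? The series opens with a reaction energy that comes to -26.4 kcal/mol in electronic energy between the separate, relaxed molecules of the two sides at B3LYP-D3(BJ)/def2-SVP in the gas phase. Its companion single point gives a reaction energy that comes to -19.7 kcal/mol in electronic energy between the separate, relaxed molecules of the two sides at B3LYP-D3(BJ)/def2-TZVP//B3LYP-D3(BJ)/def2-SVP in the gas phase. The three levels that share one functional start with a reaction energy that comes to -32.4 kcal/mol in electronic energy between the separate, relaxed molecules of the two sides at ωB97X-D/def2-SVP//B3LYP-D3(BJ)/def2-SVP in the gas phase. The second of them gives a reaction energy that comes to -26.2 kcal/mol in electronic energy between the separate, relaxed molecules of the two sides at ωB97X-D/def2-TZVP//B3LYP-D3(BJ)/def2-SVP in the gas phase. The third gives a reaction energy that comes to -27.2 kcal/mol in electronic energy between the separate, relaxed molecules of the two sides at ωB97X-D/6-311+G(d,p)//B3LYP-D3(BJ)/def2-SVP in the gas phase. The different functional ends the series with a reaction energy that comes to -27.8 kcal/mol in electronic energy between the separate, relaxed molecules of the two sides at ωB97M-V/def2-TZVP//B3LYP-D3(BJ)/def2-SVP in the gas phase.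

Now the distance of each barrier from the level of the geometry, with the levels in the same order. Set against B3LYP-D3(BJ)/def2-SVP, B3LYP-D3(BJ)/def2-TZVP//B3LYP-D3(BJ)/def2-SVP raises the barrier, counted from the separated molecules, by 3.8 kcal/mol; both barriers are in electronic energy in the gas phase. For the first of the three levels that share one functional, set against B3LYP-D3(BJ)/def2-SVP, ωB97X-D/def2-SVP//B3LYP-D3(BJ)/def2-SVP raises the barrier, counted from the separated molecules, by 4.0 kcal/mol; both barriers are in electronic energy in the gas phase. For the second, set against B3LYP-D3(BJ)/def2-SVP, ωB97X-D/def2-TZVP//B3LYP-D3(BJ)/def2-SVP raises the barrier, counted from the separated molecules, by 7.4 kcal/mol; both barriers are in electronic energy in the gas phase. For the third, set against B3LYP-D3(BJ)/def2-SVP, ωB97X-D/6-311+G(d,p)//B3LYP-D3(BJ)/def2-SVP raises the barrier, counted from the separated molecules, by 5.9 kcal/mol; both barriers are in electronic energy in the gas phase. Finally, set against B3LYP-D3(BJ)/def2-SVP, ωB97M-V/def2-TZVP//B3LYP-D3(BJ)/def2-SVP raises the barrier, counted from the separated molecules, by 6.0 kcal/mol; both barriers are in electronic energy in the gas phase.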